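What could the forecaster see? Two drawn reactants, one drawn product, the bonds that change, and the method to be used. It saw nothing that comes out of a calculation. I want to stand in the same spot before I look at anything else.

The reactants are `O=C(O)O` and `C=CNC`. The product is `C=COC(O)(O)NC`. With labels the step reads `O[C:6](O)=[O:5].C=[CH:9][NH:8]C>>C=[CH:9][O:5][C:6](O)(O)[NH:8]C`. I read off the changes. N8-C6 forms. C9-O5 forms. N8-C9 breaks. C6-O5 is drawn double in the reactant and drops to a single bond in the product. Four atoms carry all of this, so the reacting atoms close a ring of four at the saddle point. The vinyl group sits on nitrogen in the reactant and on oxygen in the product. Good. That is the frame.

Now the forecaster's reasoning. The forecaster reasoned that handing a vinyl carbon from one heteroatom to another inside a four-membered ring should be costly. It reasoned that the bond to be broken is strengthened by conjugation of the nitrogen lone pair into the alkene, and that this conjugation would be given up at the saddle point. The forecaster thought that the oxygen in the product would give back only part of it. It expected acute angles at the vinyl carbon. It expected poor overlap of the two pi systems in such a ring, so that both partial bonds at that carbon should be stretched and weak. The forecaster judged that the hydroxyl groups would make the carbonyl carbon a poorer target for the nitrogen. On position, the forecaster guessed a central transition state.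

I commit to that as the expectation and turn to the calculation. I begin with geometry. At the saddle point the calculation gives 1.50 Å for N8-C6 and 1.71 Å for C9-O5 and 1.74 Å for N8-C9 at the transition state.

Next question: how far has each bond come? One definition is needed here: by bond order is meant the Wiberg bond order in the IAO basis, by charge the IAO charge, at B3LYP-D3(BJ)/def2-SVP on the data set's geometries. For the carbonyl carbon and the nitrogen the calculation finds that N8-C6 has made 85% of its change in bond order at the transition state. For the two bonds at the vinyl carbon it finds that C9-O5 has made 54% of its change in bond order, and N8-C9 has made 50% of its change in bond order. I set these side by side: at the transition state, C9-O5 is less advanced than N8-C6, and at the transition state, C9-O5 and N8-C9 are about equally far along. Averaged, the calculation finds that the three forming and breaking bonds have made 63% of their change in bond order on average at the transition state. The old carbonyl bond appears as C6-O5 with a bond order of 1.08. One further figure of the calculation for this picture is a synchronicity of 0.82 at the transition state.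

Now the energies, and a convention for them: what follows is electronic energy at B3LYP-D3/TZVP in the gas phase wherever nothing else is named, with each barrier counted from the separate reactants, each as the data set optimised it on its own. The energies are the RGD1 data set's own, at B3LYP-D3/TZVP; the set assigned the saddle point to this reaction with a trained classifier and reports no path followed from it at a DFT level; bond orders and charges are ours, at B3LYP-D3(BJ)/def2-SVP on the data set's geometries. The calculation gives a 52.8 kcal/mol barrier in electronic energy at B3LYP-D3/TZVP in the gas phase (above the separate reactants, each as the data set optimised it on its own). Between the two sides it gives a reaction energy of 3.7 kcal/mol in electronic energy at B3LYP-D3/TZVP in the gas phase (between the molecules of the two sides, each as the data set optimised it on its own). For the way back it gives a reverse barrier of 49.1 kcal/mol in electronic energy at B3LYP-D3/TZVP in the gas phase (above the product as the data set optimised it on its own).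

I go through the guesses one at a time. On the height: the blind forecast of 58.0 kcal/mol for the barrier in electronic energy at B3LYP-D3/TZVP in the gas phase (above the separate reactants, each as the data set optimised it on its own) came out 5.2 kcal/mol too high. On the bond from the vinyl carbon to oxygen: the blind forecast of 1.88 Å for C9-O5 at the transition state came out 0.17 Å too long. On the bond from the vinyl carbon to nitrogen: the forecast of 1.95 Å for N8-C9 came out 0.21 Å too long. On where the saddle point lies between the two sides: the blind forecast that the transition state would be central does not hold: this is a late transition state.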